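Question: when `Cl[C:4]1=[CH:3]C[CH:6]=[CH:5]1` meets `N#Cc1cccc([CH:2]=[O:8])c1`, which bonds change, which rival paths exist, and what does the calculation give for each?

Two bonds have to form, and both join the ends of the diene to the carbonyl group of the aldehyde. The diene carbons run C3, C4, C5, C6, with the chlorine on C4 and a ring methylene joining C3 to C6. The carbonyl group consists of C2 and O8. Across the reaction, C2-O8 drops to a single bond, C4-C3 and C6-C5 each drop to a single bond, and C5-C4 rises to a double bond.

The fork lies in which end of the diene meets which end of the carbonyl group. The para paths close C6-C2 and C3-O8, as drawn here for the endo case: `Cl[C:4]1=[CH:3]C[CH:6]=[CH:5]1.N#Cc1cccc([CH:2]=[O:8])c1>>N#Cc1cccc([C@@H:2]2[C@H:6]3C[C@H:3]([C:4](Cl)=[CH:5]3)[O:8]2)c1`. The meta paths close C3-C2 and C6-O8, as drawn here for the exo case: `Cl[C:4]1=[CH:3]C[CH:6]=[CH:5]1.N#Cc1cccc([CH:2]=[O:8])c1>>N#Cc1cccc([C@H:2]2[C@H:3]3C[C@H:6]([CH:5]=[C:4]3Cl)[O:8]2)c1`. Each of these two pairs of bonds has an endo path and an exo path, four paths in all. At each transition state the reacting atoms form a ring of six atoms.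

Three questions are open. How long are the forming bonds at each transition state, and how far have they come? How high is each barrier? Do the two forming bonds of a path keep pace?

The bond orders are of Wiberg's kind, in the IAO basis, at B3LYP-D3(BJ)/def2-SVP. Among the para structures, the optimised geometry has C6-C2 at 2.05 Å and C3-O8 at 1.94 Å at the transition state of the endo para path, and the two forming bonds have made 49% of their change in bond order on average. The other para structure has C6-C2 at 2.03 Å and C3-O8 at 1.97 Å at the transition state of the exo para path, and the two forming bonds have made 48% of their change in bond order on average. Among the meta structures, the optimised geometry has C3-C2 at 1.97 Å and C6-O8 at 2.06 Å at the transition state of the exo meta path, and the two forming bonds have made 47% of their change in bond order on average. The remaining meta structure has C3-C2 at 1.98 Å and C6-O8 at 2.01 Å at the transition state of the endo meta path, and the two forming bonds have made 48% of their change in bond order on average.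

The energies come next. The setting, unless another is named: electronic energy, ωB97M-V/def2-TZVP//B3LYP-D3(BJ)/def2-SVP, the gas phase, with a barrier measured from the separated molecules. The four barriers line up as follows: in rising order of the barrier in electronic energy above the separated molecules at ωB97M-V/def2-TZVP//B3LYP-D3(BJ)/def2-SVP in the gas phase: the endo meta path, 16.9 kcal/mol; the exo meta path, 18.6 kcal/mol, and the endo para path, 19.6 kcal/mol, about the same; the exo para path, 21.5 kcal/mol. For the two meta paths, the verdict of the calculation is plain: the endo meta path is favoured over the exo meta path, of the paths computed. In numbers, the barrier in electronic energy above the separated molecules at ωB97M-V/def2-TZVP//B3LYP-D3(BJ)/def2-SVP in the gas phase of the exo meta path lies 1.7 kcal/mol above that of the endo meta path. Across the two endo paths, the barrier in electronic energy above the separated molecules at ωB97M-V/def2-TZVP//B3LYP-D3(BJ)/def2-SVP in the gas phase of the endo para path lies 2.7 kcal/mol above that of the endo meta path. Set beside the exo para path, the barrier in electronic energy above the separated molecules at ωB97M-V/def2-TZVP//B3LYP-D3(BJ)/def2-SVP in the gas phase of the endo meta path lies 4.6 kcal/mol below that of the exo para path.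

What sets the transition states apart? Where does each one stand along its path? The transition state is central in all four paths. How evenly do the two forming bonds share the work? At the transition state of the endo para path, C6-C2 and C3-O8 are about equally far along. In the exo meta case the answer reads differently: at the transition state of the exo meta path, C6-O8 is less advanced than C3-C2. The para pair shows a synchronicity of 0.96 at the transition state of the endo para path, and beside it a synchronicity of 0.92 at the transition state of the exo para path. The meta pair shows a synchronicity of 0.83 at the transition state of the exo meta path, and beside it a synchronicity of 0.87 at the transition state of the endo meta path.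

Each path ends at its own bicyclic product, and the reaction energies remain to be given. The para pair has a reaction energy on the endo para path of -11.5 kcal/mol in electronic energy between the separate, relaxed molecules of the two sides at ωB97M-V/def2-TZVP//B3LYP-D3(BJ)/def2-SVP in the gas phase. Beside it stands a reaction energy on the exo para path of -10.6 kcal/mol in electronic energy between the separate, relaxed molecules of the two sides at ωB97M-V/def2-TZVP//B3LYP-D3(BJ)/def2-SVP in the gas phase. The meta pair has a reaction energy on the exo meta path of -11.4 kcal/mol in electronic energy between the separate, relaxed molecules of the two sides at ωB97M-V/def2-TZVP//B3LYP-D3(BJ)/def2-SVP in the gas phase. Beside it stands a reaction energy on the endo meta path of -12.1 kcal/mol in electronic energy between the separate, relaxed molecules of the two sides at ωB97M-V/def2-TZVP//B3LYP-D3(BJ)/def2-SVP in the gas phase.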